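The acetyl member is `CC(=O)[C@@]1(C)C[C@H:9]2[CH:6]=[N:2][C@@H:8]1[N:7]=[N:4]2>>CC(=O)[C@@]1(C)C[CH:9]=[CH:6][N:2]=[CH:8]1.[N:4]#[N:7]`, and the nitro member is `C[C@]1([N+](=O)[O-])C[C@H:9]2[CH:6]=[N:2][C@@H:8]1[N:7]=[N:4]2>>C[C@]1([N+](=O)[O-])C[CH:9]=[CH:6][N:2]=[CH:8]1.[N:4]#[N:7]`. One class holds both reactions shown: taken from left to right as drawn, either one is a retro-Diels-Alder loss of dinitrogen from the bridged adduct of an azine and an alkene or allene.

Both members share one core and one set of bond changes, which I'll write out once. On the left-hand side stands a single bridged bicycle with C9 and C8 as bridgeheads. Three bridges of two atoms each join them: C6 doubly bonded to N2, N7 doubly bonded to N4, and a methylene attached to a quaternary ring carbon that carries a methyl group. The right-hand side has two molecules, a six-membered monocycle and dinitrogen. From the quaternary carbon that ring runs through the methylene, C9, C6, N2 and C8 and back. C9-N4 and N7-C8 break. C9-C6 rises to a double bond, C8-N2 rises to a double bond, N4-N7 rises to a triple bond, and N2-C6 drops to a single bond. No new pair of atoms gets bonded.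

The one changed group is the acetyl group in the acetyl member and the nitro group in the nitro member. It stands on the quaternary carbon, which is no atom whose bonds change. On the left-hand side that carbon is next to C8, which carries N7 and N2. On the right-hand side it is next to C8 again, now doubly bonded to N2. The methylene separates it from C9 on both sides.

Two reaction energies within 1.0 kcal/mol of each other are too close to call; otherwise the more negative one is named as the lower; what is compared throughout is the electronic reaction energy at B3LYP-D3(BJ)/def2-SVP; for both members the reaction energy is taken between the separate, relaxed molecules of the two sides, right-hand side less left-hand side; in the solvent model no structure is relaxed again: reactants and products stand as optimised in the gas phase.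

In the gas phase the reaction energy of the acetyl member is -29.5 kcal/mol and that of the nitro member -31.4 kcal/mol, so that the nitro member lies 1.9 kcal/mol lower.

In a conductor-like polarizable continuum model of toluene the acetyl member shows a reaction energy of -28.4 kcal/mol, the nitro member one of -30.0 kcal/mol: a difference of 1.6 kcal/mol, and the nitro member lies lower.

On paper, the nitro member's reaction forwards and the acetyl member's backwards add up to an exchange, whose energy is the nitro member's reaction energy less the acetyl member's.

The step from the gas phase to the conductor-like model of toluene changes the reaction energy of the acetyl member by +1.1 kcal/mol and that of the nitro member by +1.4 kcal/mol; the difference reads -1.9 kcal/mol in the gas phase and -1.6 kcal/mol in the conductor-like model of toluene and so changes by 0.3 kcal/mol.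

The count for this class covers 416 pairs built from 385 reactions: by size, reaction energies shift by 1.3 kcal/mol in the median and differences change by 0.2 kcal/mol; eight in ten differences change by no more than 0.4 kcal/mol; 191 pairs can be ranked in the gas phase, and in the conductor-like model of toluene the ranking is unchanged in 179, reversed in none and lost, as too close, in 12; the pairs counted for the class include this pair.

In the case of one more pair from this class, no correction is applied: the difference in the gas phase is taken over in the conductor-like model of toluene, and eight times out of ten that misses by 0.4 kcal/mol or less; the ranking is kept in 179 of 191 ranked pairs; a difference changes by 0.2 kcal/mol in the median, a reaction energy on its own shifts by 1.3 kcal/mol: at least twice as much; the accuracy of the continuum model is not what these counts test.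

In this pair the difference changes by 0.3 kcal/mol, within the rule's 0.4 kcal/mol; the nitro member stays the lower member, in the gas phase and in the conductor-like model of toluene.

How often such an estimate holds was counted on some computed cases of the class; for further cases it may hold less often.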